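`CC/[C:3](=[N:6]\C(C)C)[N:8](C)[C:4](C)=O`

Start with what sits where. The carbon C3 carries an ethyl group and two nitrogens. N6 is double-bonded to C3 and carries an isopropyl group. N8 is single-bonded to C3 and carries a methyl group and an acetyl group, whose carbonyl carbon is C4. Drawn out, the step is `CC/[C:3](=[N:6]\C(C)C)[N:8](C)[C:4](C)=O>>CC/[C:3]([N:6](C(C)C)[C:4](C)=O)=[N:8]\C`.

As drawn, from left to right, this step is a 1,3-shift of an acyl group between the two nitrogens of an amidine.

C4-N6 forms and C4-N8 breaks. In the drawing N8-C3 rises to a double bond and C3-N6 drops to a single bond. The acetyl group moves as a unit, and the ethyl, methyl and isopropyl groups keep their places.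

The forecaster pictured C4 going roughly tetrahedral at the transition state. It reasoned that the lone pair on N6 would attack C4 and that N8 would fold its own lone pair into the new double bond to C3. The forecaster argued that the cyclic path of the reacting atoms and the loss of amide conjugation would set the height of the barrier. The forecaster judged the two amides to be nearly equal in electronic terms. It expected the difference to come from the neighbours of the acetyl group. That group should feel the isopropyl group on N6 in the product more than the methyl group on N8 in the reactant. The forecaster concluded that the product should lie above the reactant.

Now for the energies. Unless the sentence names something else, read every energy as electronic energy at ωB97M-V/def2-TZVP on geometries from B3LYP-D3(BJ)/def2-SVP in the gas phase and every barrier as measured from the reactant at its lowest located minimum.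

The calculation finds a 30.9 kcal/mol barrier at ωB97M-V/def2-TZVP//B3LYP-D3(BJ)/def2-SVP in the gas phase, in electronic energy, above the reactant at its lowest located minimum. For the height of this climb, the blind forecast of 28.0 kcal/mol for the barrier in electronic energy above the reactant at its lowest located minimum at ωB97M-V/def2-TZVP//B3LYP-D3(BJ)/def2-SVP in the gas phase came out 2.9 kcal/mol too low.

That figure is the bare electronic one, and the same saddle point can be quoted in other kinds of energy. Zero-point energy brings in a 29.0 kcal/mol barrier at ωB97M-V/def2-TZVP//B3LYP-D3(BJ)/def2-SVP in the gas phase, in electronic energy with zero-point energy, above the reactant at its lowest located minimum. Enthalpy gives a 29.0 kcal/mol barrier at ωB97M-V/def2-TZVP//B3LYP-D3(BJ)/def2-SVP in the gas phase, in enthalpy, above the reactant at its lowest located minimum.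

The next figure is the one a chemist uses to judge how fast a step goes at a given temperature. With harmonic vibrations the calculation arrives at a 28.8 kcal/mol barrier at ωB97M-V/def2-TZVP//B3LYP-D3(BJ)/def2-SVP in the gas phase, in free energy (harmonic, 1 atm), above the reactant at its lowest located minimum. Low modes handled after Grimme give a 28.9 kcal/mol barrier at ωB97M-V/def2-TZVP//B3LYP-D3(BJ)/def2-SVP in the gas phase, in free energy (low modes after Grimme, 1 atm), above the reactant at its lowest located minimum. Moving the standard state gives a 28.9 kcal/mol barrier at ωB97M-V/def2-TZVP//B3LYP-D3(BJ)/def2-SVP in the gas phase, in free energy (low modes after Grimme, 1 M), above the reactant at its lowest located minimum.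

Now to where the step leads. The path ends at a reaction energy of 2.2 kcal/mol at ωB97M-V/def2-TZVP//B3LYP-D3(BJ)/def2-SVP in the gas phase, in electronic energy, between the minima at the two ends of the path. The same path also carries a reaction energy of 2.2 kcal/mol at B3LYP-D3(BJ)/def2-SVP in the gas phase, in electronic energy, between the minima at the two ends of the path. The step carries a reaction energy of 2.9 kcal/mol at ωB97M-V/def2-TZVP//B3LYP-D3(BJ)/def2-SVP in the gas phase, in electronic energy, between the reactant and the product, each at its lowest located minimum. The blind forecast of 3.0 kcal/mol for the reaction energy in electronic energy between the reactant and the product, each at its lowest located minimum at ωB97M-V/def2-TZVP//B3LYP-D3(BJ)/def2-SVP in the gas phase came out 0.1 kcal/mol too high, which counts as a hit.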